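`CS(=O)(=O)[C:5](C)=[CH2:1].C[C:2](=[O:3])[O:4][OH:8]`

Looking at the two structures on the board, the forecaster pictured one continuous motion of oxygen transfer. It reasoned that the outer oxygen of the peroxy group would come down over the double bond while the hydroxyl proton would swing across to the carbonyl oxygen. The forecaster thought that the methyl sulfone group on C5 should pull electron density out of the double bond. It reasoned that the peroxy partner would act as an electrophilic oxygen donor, so the barrier should come out above that of a plain alkyl-substituted alkene. The methyl group on C5 was expected to give a small part of that back. On geometry, the forecaster judged that O8-O4 would do the main work and should be clearly stretched at the saddle point. It expected H8 to stay essentially on O8, since the proton shift should finish only once the oxygen has committed to the alkene. The forecaster argued that the depleted alkene would push the saddle point toward the products while the resting proton would pull it the other way, and it guessed a central transition state.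

Now we name things properly before we go on: partner A is `[CH2:1]=[C:5](C)S(C)(=O)=O`, which bears C1 and C5, and partner B is `C[C:2](=[O:3])[O:4][OH:8]`, which bears C2, O3, O4, H8 and O8. As drawn, C1-O8 and C5-O8 form and close a three-membered ring. O8-O4 and O8-H8 break, and H8-O3 forms, which releases `CC(=O)O` beside `C[C@@]1(S(C)(=O)=O)CO1`.

We start with the peroxide bond. The optimised path begins with O8-O4 measuring 1.43 Å at the reactant end of the path, and the saddle point has O8-O4 measuring 1.86 Å at the transition state. On this oxygen-oxygen distance, the forecast of 1.87 Å for O8-O4 was 0.01 Å too long, which counts as a hit.

Next the proton. We find O8-H8 measuring 0.99 Å at the reactant end of the path and then O8-H8 measuring 1.03 Å at the transition state. The forecast of 1.00 Å for O8-H8 was 0.03 Å too short, which counts as a hit. On the receiving side, H8-O3 at the transition state, 1.55 Å, is longer than O8-H8, 1.03 Å. For the two carbon-oxygen contacts, C1-O8 at the transition state, 2.04 Å, and C5-O8, 2.03 Å, are about the same.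

Now the energy, and here we fix our convention: what follows is electronic energy with zero-point energy at PBE0-D3(BJ)/def2-SVP on geometries from B3LYP-D3(BJ)/def2-SVP in the gas phase wherever nothing else is named, with each barrier counted from the complex of the two partners. The climb from there appears in the calculation as a barrier in electronic energy with zero-point energy above the complex of the two partners at PBE0-D3(BJ)/def2-SVP//B3LYP-D3(BJ)/def2-SVP in the gas phase that comes to 22.2 kcal/mol. As to its height, the blind forecast of 21.0 kcal/mol for the barrier in electronic energy with zero-point energy above the complex of the two partners at PBE0-D3(BJ)/def2-SVP//B3LYP-D3(BJ)/def2-SVP in the gas phase was 1.2 kcal/mol too low, which counts as a hit.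

What remains is where on the path this saddle point lies, and for that we need bond orders; the charges are IAO charges and the bond orders are of Wiberg's kind, in the IAO basis, at B3LYP-D3(BJ)/def2-SVP. For the peroxide bond, O8-O4 has made 49% of its change in bond order at the transition state, and for the bond from O8 to the proton, O8-H8 has made 16% of its change in bond order. For the ring bonds, C1-O8 has made 37% of its change in bond order and C5-O8 has made 34% of its change in bond order. Over the whole set, the several forming and breaking bonds have made 31% of their change in bond order on average. Regarding the position of the saddle point, the blind forecast that the transition state would be central does not hold: the saddle point is early.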